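The drawing to read first is `N#Cc1cccc([N:3]=[N+:7]=[N-:8])c1.N#C/[CH:9]=[CH:1]/C#N>>N#Cc1cccc([N:3]2[N:7]=[N:8][C@H:1](C#N)[C@H:9]2C#N)c1`. N3 of the azide carries an aryl ring, and that ring has a cyano group in the meta position. N7 is the middle nitrogen, and N8 is the bare end of the azide. C1 and C9 of the alkene each carry one cyano group and one hydrogen, and the two cyano groups stand trans across the double bond. As drawn, from left to right, this step is a 1,3-dipolar cycloaddition of an azide to an alkene. N3-C9 and N8-C1 form in this step. N3-N7 drops to a single bond, and C9-C1 drops to a single bond. N3, N7, N8, C1 and C9 end up in a five-membered ring.

From the structures alone, the forecaster reasoned that the two cyano groups would strongly lower the empty pi orbital of the alkene. It reasoned that the filled orbitals of the aryl azide would interact well with that empty orbital. The forecaster judged that the meta cyano group should weaken this interaction only slightly. The forecaster concluded that this addition should be among the easier ones for azides. The forecaster argued that trading two pi bonds for two sigma bonds should release plenty of energy even after some cost for the new ring and for lost conjugation.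

How high is the barrier? First the ground rules: unless something else is named, barriers are counted from the separated molecules and given in electronic energy, in the gas phase, at ωB97M-V/def2-TZVP//B3LYP-D3(BJ)/def2-SVP. On that count the calculation gives a 19.6 kcal/mol barrier at ωB97M-V/def2-TZVP//B3LYP-D3(BJ)/def2-SVP in the gas phase, in electronic energy, above the separated molecules. As to the height of this climb, the blind forecast of 14.0 kcal/mol for the barrier in electronic energy above the separated molecules at ωB97M-V/def2-TZVP//B3LYP-D3(BJ)/def2-SVP in the gas phase proved 5.6 kcal/mol too low.

The same saddle point carries other numbers. Next along the line stands a 20.6 kcal/mol barrier at ωB97M-V/def2-TZVP//B3LYP-D3(BJ)/def2-SVP in the gas phase, in electronic energy with zero-point energy, above the separated molecules. Then comes a 20.0 kcal/mol barrier at ωB97M-V/def2-TZVP//B3LYP-D3(BJ)/def2-SVP in the gas phase, in enthalpy, above the separated molecules. The step to free energy brings a 32.7 kcal/mol barrier at ωB97M-V/def2-TZVP//B3LYP-D3(BJ)/def2-SVP in the gas phase, in free energy (harmonic, 1 atm), above the separated molecules. A different handling of the low modes gives a 33.8 kcal/mol barrier at ωB97M-V/def2-TZVP//B3LYP-D3(BJ)/def2-SVP in the gas phase, in free energy (low modes after Grimme, 1 atm), above the separated molecules.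

The standard state of a free energy for dissolved molecules is the fixed concentration at which each molecule is counted, in place of a fixed gas pressure. On that footing the harmonic treatment gives a 30.8 kcal/mol barrier at ωB97M-V/def2-TZVP//B3LYP-D3(BJ)/def2-SVP in the gas phase, in free energy (harmonic, 1 M), above the separated molecules. The low-mode treatment gives a 31.9 kcal/mol barrier at ωB97M-V/def2-TZVP//B3LYP-D3(BJ)/def2-SVP in the gas phase, in free energy (low modes after Grimme, 1 M), above the separated molecules.

So far the count has started from two molecules apart. The two partners also form a complex at the reactant end of the path, and that minimum is a starting point of its own. From there the calculation finds a 26.0 kcal/mol barrier at ωB97M-V/def2-TZVP//B3LYP-D3(BJ)/def2-SVP in the gas phase, in electronic energy, above the complex of the two partners. The free-energy counterpart is a 28.5 kcal/mol barrier at ωB97M-V/def2-TZVP//B3LYP-D3(BJ)/def2-SVP in the gas phase, in free energy (harmonic, 1 M), above the complex of the two partners.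

The path ends at the ring `N#Cc1cccc(N2N=N[C@H](C#N)[C@H]2C#N)c1`. The two sides differ by a reaction energy of -20.0 kcal/mol at ωB97M-V/def2-TZVP//B3LYP-D3(BJ)/def2-SVP in the gas phase, in electronic energy, between the separate, relaxed molecules of the two sides. The blind forecast of -28.0 kcal/mol for the reaction energy in electronic energy between the separate, relaxed molecules of the two sides at ωB97M-V/def2-TZVP//B3LYP-D3(BJ)/def2-SVP in the gas phase proved 8.0 kcal/mol too low. The path itself shows a reaction energy of -13.6 kcal/mol at ωB97M-V/def2-TZVP//B3LYP-D3(BJ)/def2-SVP in the gas phase, in electronic energy, between the minima at the two ends of the path. The geometry method shows a reaction energy of -7.4 kcal/mol at B3LYP-D3(BJ)/def2-SVP in the gas phase, in electronic energy, between the minima at the two ends of the path.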